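What could the forecaster see, and what not? It had the drawn structures and the bonds that change, and it had no number of the calculation. The reaction in question is `CC(C)(C)O[C@@:5](Oc1ccccc1)([N@H+:4]1CC[C@H](O[C@H]2O[C@H](CN)[C@@H](O)[C@H](O)[C@H]2N)[C@@H](N)C[C@H]1CO)[O-:2].[nH:1]1[c:7](cccc1)=[O:6]>>CC(O[C@@:5](Oc1ccccc1)([N:4]1[C@H](CO)C[C@H](N)[C@@H](O[C@@H]2[C@H](N)[C@@H](O)[C@H](O)[C@H](O2)CN)CC1)[OH:2])(C)C.[c:7]1([OH:6])cccc[n:1]1`.

As drawn, the step is a proton relay through 2-pyridone which converts a zwitterionic tetrahedral adduct into the neutral one.

What can be read off the drawing? In the substrate, C5 carries O2 with a formal negative charge, and N4 carries H4 with a formal positive charge. C5 also bears a tert-butoxy group and a phenoxy group. The substrate holds a seven-membered ring with one nitrogen atom, and the pyridone is a six-membered ring. In the pyridone, N1 carries H1 and C7 carries O6. Bonds N4-H4 and N1-H1 break, while O2-H1 and H4-O6 form. In the products, O2 carries the former H1 and O6 carries the former H4.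

What would somebody with only these structures say about the barrier and the two key distances? The forecaster pictured the pyridone bridging O2 and N4. It reasoned that charge separation across a single carbon would be very unfavourable in the gas phase. It expected one concerted but asynchronous transfer. It reasoned that O2 would pull H1 first, since that would neutralise the most basic site. It expected N1-H1 to be clearly stretched at the saddle point. The forecaster pictured O6 then drawing H4 from N4. It expected H4 to stay closer to N4, so H4-O6 should remain fairly long. The forecaster reasoned that the partners would need little reorganisation, and that zero-point loss and the thermal correction would shrink the barrier further.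

How high is the step? Both geometries and energies were obtained with OrbMol v2, a neural network potential. Gas-phase free energy (low modes treated after Grimme, 1 atm and 298 K) is meant, counted from the minimum at the start of the path; in that minimum the molecules form one complex. This step has a barrier that comes to 3.3 kcal/mol. The blind forecast of 3.0 kcal/mol for the barrier was 0.3 kcal/mol too low. The same step has a reaction energy of 2.0 kcal/mol from start to end of the path, with the products together as one complex. Only one starting arrangement and conformer of the partners was followed.

Where does H1 stand? On the side of N1, the computation yields N1-H1 measuring 1.05 Å at the reactant end of the path and an N1-H1 distance of 1.56 Å in the transition structure. The guess of 1.30 Å for N1-H1 lay 0.26 Å too short. On the side of O2, the same proton shows O2-H1 at 0.99 Å at the path's product end and an O2-H1 distance of 1.04 Å in the transition state.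

What do the bond orders add to these lengths? The bond orders are Wiberg's, from GFN2-xTB. For H1 the calculation gives N1-H1 with a bond order of 0.17 at the saddle beside O2-H1 with a bond order of 0.68. For H4 the counterparts are N4-H4 with a bond order of 0.52 and H4-O6 with a bond order of 0.36. Two carbon-oxygen bonds appear as C5-O2 with a bond order of 1.06 and O6-C7 with a bond order of 1.30.

Where, finally, does H4 stand? On the side of N4, the optimised structures have N4-H4 measuring 1.04 Å at the path's reactant end and an N4-H4 distance of 1.21 Å in the transition state. N1-H1 in the transition structure, 1.56 Å, is longer than N4-H4, 1.21 Å. On the side of O6, the same proton shows an H4-O6 length of 1.00 Å at the end of the path and an H4-O6 distance of 1.30 Å in the transition state. The forecast of 1.40 Å for H4-O6 ended up 0.10 Å too long. The potential approximates ωB97M-V with def2-TZVPD. To agree with DFT on like steps, the energy of the saddle point was lowered by three tenths of a kcal/mol.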